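`COC(OC)[N+:4](=[CH2:9])[CH-:1][CH:7]=[C:3](C)[CH3:5]`

Straight from the drawing: N4 carries a dimethoxymethyl group, and C3 carries a methyl group of its own beside the C5 methyl that gives up H5. The reaction as drawn is `COC(OC)[N+:4](=[CH2:9])[CH-:1][CH:7]=[C:3](C)[CH3:5]>>COC(OC)[N:4]([CH3:9])/[CH:1]=[CH:7]\[C:3](C)=[CH2:5]`.

The step drawn here, read from left to right, is a [1,6] shift of hydrogen from a methyl group, cis to the dipole on the far carbon of the vinyl group, to the methylene end of a vinyl azomethine ylide, giving an N-methyl-1-aminodiene.

Left side: one molecule, the ylide, neutral overall, with a formal plus charge on N4 and a formal minus charge on C1. C9 is a methylene end with two hydrogens of its own, and C5 is a methyl carbon with three, H5 among them. Right side: one molecule as well, an isomer of the ylide, a diene with no formal charges anywhere. N4 and C3 are drawn cis across C7-C1.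

The new bond on the product side is H5-C9: H5-C9 forms. The bond that is gone is H5-C5: H5-C5 breaks. C9 is a methyl carbon on the right, with three hydrogens, and C5 is a methylene end with two.

The rest of the change lies in the drawn bond orders. N4-C9 drops to a single bond. C3-C7 drops to a single bond. C5-C3 rises to a double bond. C7-C1 rises to a double bond.

A reaction energy here is the product side's energy less the reactant side's, taken between the reactant and the product, each at its lowest located minimum; the class is one in which one molecule becomes another; geometries, harmonic frequencies and energies are all computed at B3LYP-D3(BJ)/def2-SVP in the gas phase. This step has an electronic reaction energy of -23.2 kcal/mol; with zero-point energy it stands at -22.0 kcal/mol: a correction of +1.2 kcal/mol. The correction is a change in zero-point energy, the energy that every vibration keeps even at absolute zero: as many molecules leave as entered, and what changes is how stiff the vibrations are. Class aside, over 17,607 computed steps in which one molecule becomes another, none larger than 26 non-hydrogen atoms, the corrections centre on a median of 0.0 kcal/mol, with four in five between -0.9 kcal/mol and +1.9 kcal/mol; for any such step of a class not counted here the rule by the count of molecules lets the electronic reaction energy stand as the estimate; margin 1.9 kcal/mol. +1.0 kcal/mol is the median correction of 127 counted steps of this one class; four in five of them lie from +0.6 kcal/mol to +1.6 kcal/mol; this step lies inside that range. On a further step of the class the estimate of the reaction energy with zero-point energy is its electronic reaction energy plus 1.0 kcal/mol, with a margin of 0.6 kcal/mol (how far that range reaches from its median: at least four in five of the counted steps stay within that margin); it is the correction's spread that the margin measures: how accurate the reaction energy is at this level is another matter; the class's margin, 0.6 kcal/mol, is more than half of its median correction's 1.0 kcal/mol: the class's rule tells the sign of the correction rather than its size. On this step the rule by the count of molecules adds nothing: -23.2 kcal/mol against -22.0 kcal/mol computed, 1.2 kcal/mol apart, inside the count's margin of 1.9 kcal/mol. By the class's median, -23.2 kcal/mol plus 1.0 kcal/mol, the estimate for this step is -22.2 kcal/mol: a gap of 0.2 kcal/mol to the computed -22.0 kcal/mol, inside the class's margin of 0.6 kcal/mol; of the two the class's rule lands nearer.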